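I look at `N=[C:3]=[CH:5][C:1](N)(N)[C:6](=O)O` beside `[H]/N=[C:3](\[C:6](=O)O)[CH:5]=[C:1](N)N`, and I begin where the forecaster began. The forecaster thought of a shift of the carboxyl group between two carbons that flank the same carbon. The forecaster pictured the migrating carbon as a bridge in a ring of four atoms.

Let me check that against the drawings myself. In the reactant C6 is bonded to C1. In the product C6 is bonded to C3. C6-C1 breaks. C6-C3 forms. C5 sits between C1 and C3 in both drawings. The reacting atoms are C6, C1, C5 and C3, so the ring has four members. No hydrogen changes its place.

Now the forecaster's reasoning on polarity. The forecaster argued that the two amino groups on the carbon being left could stabilise positive charge there by donating their lone pairs. It reasoned that the central carbon of the cumulene should be the electrophilic position, so the carboxyl carbon would be welcomed there with its electron pair. To the forecaster the step would look like an ion pair recombining inside one molecule. The forecaster concluded that these groups would carry the charge separation, so the barrier was expected to stay small for a four-centre shift.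

Next its reasoning on position. The forecaster judged the product to be a conjugated chain with a donor end and an acceptor end, and it thought this a gain over the cumulene. It expected a strong release of energy, so the saddle point should come early in the exchange of bonds. From that, the breaking bond was expected to be stretched moderately, and the forming contact was expected to be the longer of the two.

That is the forecast. Now the saddle point itself. For the geometry, the calculation gives lengths of 2.29 Å for C6-C1 and 2.12 Å for C6-C3 at the transition state. A word on terms: by bond order is meant the Wiberg bond order in the IAO basis, by charge the IAO charge, at B3LYP-D3(BJ)/def2-SVP on the data set's geometries. The calculation gives a bond order of 0.23 for C6-C1 at the transition state and a bond order of 0.33 for C6-C3. On how far each has come: C6-C1 has made 75% of its change in bond order, and C6-C3 has made 35% of its change in bond order. For the pair: on average the two forming and breaking bonds stand at 55% of their change in bond order. The two bonds to C5 come next, and the calculation gives a bond order of 1.61 for C3-C5 and a bond order of 1.03 for C1-C5. For the charges on the three carbons, the calculation gives 0.27 e on C6, 0.21 e on C3 and 0.32 e on C1.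

How high is it? I fix the convention: energies are given in electronic energy at B3LYP-D3/TZVP in the gas phase, unless something else is named, and a barrier is counted from the reactant as the data set optimised it on its own. The energies are the RGD1 data set's own, at B3LYP-D3/TZVP; the set assigned the saddle point to this reaction with a trained classifier and reports no path followed from it at a DFT level; bond orders and charges are ours, at B3LYP-D3(BJ)/def2-SVP on the data set's geometries. The data set lists this step in the opposite direction: the side told here as the reactant is the one that it lists as the product, and the barrier told here is counted from the data set's own energies of the saddle point and of that side.

For the climb, the calculation gives a barrier in electronic energy at B3LYP-D3/TZVP in the gas phase (above the reactant as the data set optimised it on its own) that comes to 41.3 kcal/mol. Between the two sides, the calculation gives a reaction energy in electronic energy at B3LYP-D3/TZVP in the gas phase (between the molecules of the two sides, each as the data set optimised it on its own) that comes to -22.3 kcal/mol. For the way back, the calculation gives a reverse barrier of 63.6 kcal/mol in electronic energy at B3LYP-D3/TZVP in the gas phase (above the product as the data set optimised it on its own).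

Now I go item by item. On the breaking bond: the blind forecast of 2.05 Å for C6-C1 at the transition state came out 0.24 Å too short. On the forming bond: the forecast of 2.25 Å for C6-C3 came out 0.13 Å too long, which counts as a hit. On the position of the saddle point: the blind forecast that the transition state would be early does not hold: this is a central transition state. On the barrier: the blind forecast of 27.0 kcal/mol for the barrier in electronic energy at B3LYP-D3/TZVP in the gas phase (above the reactant as the data set optimised it on its own) came out 14.3 kcal/mol too low.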